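What sits on the reacting atoms of `[CH2:9]=[O+:6][O-:7].C[C:1](C)=[CH:3]C=O>>C[C:1]1(C)[O:7][O:6][CH2:9][C@@H:3]1C=O`? C1 carries two methyl groups. C3 carries one hydrogen and a formyl group. C9 is a methylene end, and O7 is the terminal oxygen of the dipole, with a formal negative charge beside the formal positive charge on O6.

As drawn, from left to right, this step is a 1,3-dipolar cycloaddition of a carbonyl oxide to an alkene.

Which molecules stand on each side? On the left stand the carbonyl oxide `C=[O+][O-]` and the unsaturated aldehyde `C[C:1](C)=[CH:3]C=O`, whose double bond is C3-C1. On the right stands one molecule, the cyclic peroxide `CC1(C)OOC[C@@H]1C=O`, a ring of five atoms with two neighbouring oxygens and no formal charges.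

Which bonds change? C9-C3 and O7-C1 are new on the product side. C9-O6 drops to a single bond, and C3-C1 drops to a single bond. No bond is gone altogether. In the product C3 is a stereocentre, drawn with one configuration.

Each reaction energy is taken between the separate, relaxed molecules of the two sides; one set of geometries, optimised at B3LYP-D3(BJ)/def2-SVP, serves both levels; the energies are electronic, in the gas phase.

At B3LYP-D3(BJ)/def2-SVP this step's reaction energy is -63.8 kcal/mol; at B3LYP-D3(BJ)/def2-TZVP it is -57.2 kcal/mol, a shift of +6.6 kcal/mol.

In this class, with 241 steps counted, the shift has its median at +7.1 kcal/mol; +6.5 kcal/mol to +8.1 kcal/mol holds eight of ten; among those counted, this step lies inside that span.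

With a further step of this class in hand, the estimate of the reaction energy at B3LYP-D3(BJ)/def2-TZVP is the value at B3LYP-D3(BJ)/def2-SVP plus 7.1 kcal/mol, with a margin of 1.0 kcal/mol, as far as that span reaches from the median; the margin tells how well the one level can stand in for the other in this class, not how accurate either is.

For this step the rule yields -63.8 kcal/mol plus 7.1 kcal/mol, that is -56.7 kcal/mol; the calculation at B3LYP-D3(BJ)/def2-TZVP has -57.2 kcal/mol, a gap of 0.5 kcal/mol, inside the margin. This step's reaction energy is better taken from ωB97M-V/def2-TZVP, which on the same geometries gives -69.8 kcal/mol.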